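Which bonds have to be made and broken in `CN(C)C(=O)[CH:8]=[N+:7]=[N-:6].C[C:1]#[C:9]Br>>CN(C)C(=O)[C@H:8]1[N:7]=[N:6][C:9](Br)=[C:1]1C`?

The step drawn here, read from left to right, is a 1,3-dipolar cycloaddition of a diazo compound to an alkyne.

The step makes two bonds, C8-C1 and N6-C9. The drawing has none that breaks outright.

What are the two molecules on the left? `CN(C)C(=O)[CH:8]=[N+:7]=[N-:6]` is the diazo compound: its carbon C8 carries a hydrogen and a dimethylamide group, and its chain runs from C8 through N7, with the positive formal charge, to N6, with the negative one. `C[C:1]#[C:9]Br` is the alkyne: C1 carries a methyl group and C9 a bromine atom.

Which end of the diazo chain meets which end of the alkyne? The new bond C8-C1 joins the diazo carbon to the methyl end, and the new bond N6-C9 joins the terminal nitrogen to the bromine end.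

What becomes of the bonds between these atoms? C8-N7 drops to a single bond. C1-C9, a triple bond on the left, is a double bond on the right. The formal charges on N7 and N6 are gone from the product.

What stands on the right? `C[C:1]1=[C:9](Br)[N:6]=[N:7][C@@H:8]1C(=O)N(C)C` is one neutral molecule, built on a five-membered ring of C8, N7, N6, C9 and C1. C8 is a stereocentre in the drawing, with one configuration shown.

Both reaction energies are taken between the separate, relaxed molecules of the two sides, the reactant side's energy being taken off the product side's; energies, geometries and harmonic frequencies alike come from B3LYP-D3(BJ)/def2-SVP, gas phase; the class is one in which two molecules become one. The correction of this step is +4.0 kcal/mol: its reaction energy is -53.5 kcal/mol in electronic energy and -49.5 kcal/mol with zero-point energy. Zero-point energy is what vibrations hold even at absolute zero; where two molecules join, part of their translation and rotation turns into new vibrations, which add to the product side's zero-point energy. Leaving the class aside and counting all 22,029 computed steps in which two molecules become one, none larger than 28 non-hydrogen atoms, the middle one of the corrections is +4.5 kcal/mol; four in five stay between +3.4 kcal/mol and +5.6 kcal/mol; where no class is known, add 4.5 kcal/mol to the electronic reaction energy and keep a margin of 1.1 kcal/mol. That count is mostly of cycloadditions, though, and a whole class of any kind can lie outside its margin. Counting this class alone, 479 steps give a median correction of +4.5 kcal/mol, four in five between +3.7 kcal/mol and +5.4 kcal/mol; the step told here stands inside that range. To estimate the reaction energy with zero-point energy of a further step of this class, add 4.5 kcal/mol to its electronic reaction energy and allow 0.9 kcal/mol, that range's farthest reach from its median; both margins are on the correction between the two kinds of energy, neither on the level's own error. Here the rule by the count of molecules yields -49.0 kcal/mol and the calculation -49.5 kcal/mol: a gap of 0.5 kcal/mol, inside that rule's margin of 1.1 kcal/mol. Worked with the class's median, -53.5 kcal/mol plus 4.5 kcal/mol comes to -49.0 kcal/mol, 0.5 kcal/mol from the computed -49.5 kcal/mol, inside the class's margin of 0.9 kcal/mol; the two estimates are equally close.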